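The bonds that have to change carry the atom labels of `O=C1CC[N+:4](=[CH2:1])[N-:5]1.C[Se][CH:9]=[CH2:7]>>C[Se][C@@H:9]1[CH2:1][N:4]2CCC(=O)[N:5]2[CH2:7]1`. The step drawn here, read from left to right, is a 1,3-dipolar cycloaddition of an azomethine imine to an alkene. C1-C9 forms and N5-C7 forms, and these two new bonds join the two molecules. In the azomethine imine `[CH2:1]=[N+:4]1CCC(=O)[N-:5]1`, C1 is a methylene end, drawn double-bonded to N4, which carries the formal positive charge. N5, the neighbour of N4 in the five-membered ring, carries the formal negative charge and is bonded to the carbonyl carbon of that ring. The alkene `[CH2:7]=[CH:9][Se]C` has a terminal methylene carbon, C7, and a carbon C9 that bears the methylseleno group and one hydrogen. C1-N4 drops to a single bond, and C9-C7 drops to a single bond. The product `C[Se][C@@H:9]1[CH2:1][N:4]2CCC(=O)[N:5]2[CH2:7]1` carries no formal charges. Its new five-membered ring contains C1, N4, N5, C7 and C9, and shares the two nitrogen atoms with the ring of the azomethine imine. C9 is drawn as a stereocentre, bonded to selenium, hydrogen, C1 and C7. The geometries are those optimised in the gas phase, and a solvent model enters by single-point energies on them; each barrier stands above the separated molecules; barriers are told in electronic energy, at B3LYP-D3(BJ)/def2-SVP. From the gas phase to a conductor-like polarizable continuum model of acetonitrile this step's barrier goes from 5.2 kcal/mol to 11.0 kcal/mol, and the shift is +5.8 kcal/mol. Looking at all 221 counted steps of this class, the shifts centre on a median of +3.0 kcal/mol, with eight of ten inside +1.4 kcal/mol to +5.1 kcal/mol; this step, itself counted, lies above that span. Where a further step of this class comes in, the estimate of the barrier in the conductor-like model of acetonitrile is the value in the gas phase plus 3.0 kcal/mol; that estimate has a margin of 2.1 kcal/mol, the farthest that the span runs from its median; the margin is on the shift alone, not on how true the continuum model is; the margin of this class is larger than half of its median shift (2.1 kcal/mol against 3.0 kcal/mol): in eight of ten counted steps the barrier shifts the same way, by +1.4 kcal/mol at one end and +5.1 kcal/mol at the other. Worked through for this step, 5.2 kcal/mol plus 3.0 kcal/mol equals 8.2 kcal/mol; the barrier computed in the conductor-like model of acetonitrile is 11.0 kcal/mol, and that leaves 2.8 kcal/mol, outside the margin; the barrier in the gas phase, left as it is, lies 5.8 kcal/mol from the value computed in the conductor-like model of acetonitrile.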